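Let us begin with what the forecaster could see: the two sides of the reaction, the bonds that change, the level, the medium and the question put to it. It could see no number from the calculation, neither an energy nor a distance nor a charge. We put on the board exactly what it had: `O=[S:5]1(=O)[CH2:4][CH:8]=[C:7](C(F)(F)F)[C@H:2]1c1ccccc1>>O=[S:5]=O.FC(F)(F)/[C:7]([CH:8]=[CH2:4])=[CH:2]\c1ccccc1`.

The step drawn here, read from left to right, is a cheletropic loss of sulfur dioxide from a 3-sulfolene to a diene.

Let us read the drawing slowly. The reactant is a five-membered ring of S5, C4, C8, C7 and C2, with two oxygens on S5. C4 is a methylene end, C2 carries the phenyl group and C7 carries the trifluoromethyl group. The double bond of the ring lies between C7 and C8. Across the arrow, C4-S5 and C2-S5 break. C4-C8 rises to a double bond, C7-C2 rises to a double bond, and C8-C7 drops to a single bond.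

Now we take the forecaster's side of the board. The forecaster reasoned that both carbon-sulfur bonds would lengthen in one event with no intermediate. It thought the phenyl group on C2 would be the decisive substituent. The forecaster pictured partial radical character on C2 as C2-S5 stretched, and it reasoned that the phenyl ring would delocalize that character. It expected C2-S5 to be the longer of the two carbon-sulfur bonds at the transition state, with C4-S5 the shorter. The phenyl group should also bring the barrier down. The trifluoromethyl group on C7 was expected to nudge it down slightly as well. The forecaster assumed that the reaction would be close to thermoneutral in enthalpy, and it reasoned that conjugation between the new diene and the phenyl group would be only partly developed at the saddle point. It concluded that the transition state should stand centrally on the path, and it settled on a figure for the free energy barrier and for each of the two lengths.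

Now we turn to the calculation. Ahead of any energy on the board, we fix the terms: energies are given in free energy (low modes after Grimme, 1 M) at ωB97M-V/def2-TZVP//B3LYP-D3(BJ)/def2-SVP in the gas phase, unless something else is named, and a barrier is counted from the minimum at the reactant end of the path. For the climb out of the ring, the calculation finds a barrier in free energy (low modes after Grimme, 1 M) above the minimum at the reactant end of the path at ωB97M-V/def2-TZVP//B3LYP-D3(BJ)/def2-SVP in the gas phase that comes to 29.3 kcal/mol. The blind forecast of 29.0 kcal/mol for the barrier in free energy (low modes after Grimme, 1 M) above the minimum at the reactant end of the path at ωB97M-V/def2-TZVP//B3LYP-D3(BJ)/def2-SVP in the gas phase was 0.3 kcal/mol too low, which counts as a hit. Across the whole path we then have a reaction energy of 9.1 kcal/mol in free energy (low modes after Grimme, 1 M) between the minima at the two ends of the path at ωB97M-V/def2-TZVP//B3LYP-D3(BJ)/def2-SVP in the gas phase. At this level and between these minima, the step lies further uphill than the forecaster's near-thermoneutral guess, though that guess was for enthalpy and this figure is a free energy.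

Next we look at the saddle point itself, one carbon-sulfur bond at a time. The bond from S5 to the methylene end starts at a C4-S5 distance of 1.84 Å at the reactant end of the path and arrives at a C4-S5 distance of 2.27 Å at the transition state. The forecast of 2.20 Å for C4-S5 was 0.07 Å too short, which counts as a hit. The bond from S5 to the carbon with the phenyl group starts at a C2-S5 distance of 1.89 Å at the reactant end of the path and arrives at a C2-S5 distance of 2.40 Å at the transition state. The forecast of 2.50 Å for C2-S5 was 0.10 Å too long, which counts as a hit.

One more convention goes on the board: the charges are IAO charges and the bond orders are of Wiberg's kind, in the IAO basis, at B3LYP-D3(BJ)/def2-SVP. The two bonds to sulfur show C4-S5 with a bond order of 0.36 at the transition state and C2-S5 with a bond order of 0.29. Among the ring carbons stand C4-C8 with a bond order of 1.37, C7-C2 with a bond order of 1.32 and C8-C7 with a bond order of 1.46. Sulfur carries 1.89 e on S5 at the reactant end of the path and then 1.52 e on S5 at the transition state. The methylene end has -0.44 e on C4 at the reactant end of the path and then -0.34 e on C4 at the transition state. The carbon with the phenyl group has -0.28 e on C2 at the reactant end of the path and then -0.15 e on C2 at the transition state.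

How far have the bonds to sulfur come? C4-S5 has covered 52% of the way to its product bond order, and C2-S5 has covered 60% of the way to its product bond order. On average the two breaking bonds stand at 56% of their change in bond order. As to the course of the step, the path runs in one stage. For the look of the saddle point, the blind forecast that the transition state would be central holds: this is a central transition state.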